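In `CC(C)[C:10]1=[CH:3][CH2:1][S:4](=O)(=O)[CH2:5][CH:7]=[C:9]1C>>CC(C)/[C:10](=[C:9](\C)[CH:7]=[CH2:5])[CH:3]=[CH2:1].O=[S:4]=O`, the sulfur atom S4 carries two oxygen atoms and stands in a seven-membered ring between the methylene carbons C1 and C5. The step drawn here, read from left to right, is a cheletropic loss of sulfur dioxide from a 2,7-dihydrothiepine 1,1-dioxide to a hexa-1,3,5-triene whose middle double bond is cis along the chain. In the triene that forms, the chain runs cis through the middle double bond, so the two other groups on that bond, one of them a methyl group, stand cis to each other; whether the bond is labelled E or Z depends only on the priority ranks of its groups. Each methylene carbon has a ring alkene carbon bearing one hydrogen as its neighbour: C3 beside C1, and C7 beside C5. C3 is doubly bonded to C10, which carries the isopropyl group, and C7 is doubly bonded to C9, which carries the methyl group. A single bond between C9 and C10 completes the ring. Two bonds break, C5-S4 and C1-S4, and S4 departs with its two oxygen atoms as `O=S=O`. In the same step, C5-C7, C3-C1 and C9-C10 each rise to a double bond, while C7-C9 and C10-C3 each drop to a single bond. The ring is gone in `[CH2:5]=[CH:7]/[C:9](C)=[C:10](\[CH:3]=[CH2:1])C(C)C`: C1 and C5 are now terminal methylene carbons, and the new double bond between C9 and C10 is the middle one of the three. The geometries come from B3LYP-D3(BJ)/def2-SVP; the barriers, electronic energies in the gas phase, count from the reactant at its lowest located minimum. +17.3 kcal/mol: by so much this step's barrier moves from B3LYP-D3(BJ)/def2-SVP, 24.1 kcal/mol, to ωB97M-V/def2-TZVP, 41.4 kcal/mol. The class's own record, 109 steps computed alike: a median move of +16.9 kcal/mol, eight of ten from +16.1 kcal/mol to +17.3 kcal/mol: this step lies at the upper edge of that span. What carries over to a next step computed alike is the barrier at B3LYP-D3(BJ)/def2-SVP plus the class's median, with an allowance of 0.8 kcal/mol, as an estimate of the barrier at ωB97M-V/def2-TZVP: in the class itself that held for eight of ten or more of the steps. This step's own barriers, 24.1 kcal/mol at B3LYP-D3(BJ)/def2-SVP and 41.4 kcal/mol at ωB97M-V/def2-TZVP, differ by 17.3 kcal/mol; once the median is added the distance is 0.4 kcal/mol (the sum: 41.0 kcal/mol): within the allowance. This step is itself among the 109 steps counted.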